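What can be read off the drawing alone? Here is the reaction: `C[C:6](=O)[CH:9](C)C.N/[CH:4]=[CH:2]\O>>C[C:6](=O)[CH:2](O)[CH:4](N)[CH:9](C)C`. In the first molecule, C6 carries the carbonyl oxygen and a methyl group, and it is joined to C9, which bears two methyl groups. In the second molecule, C4 carries the amino group and C2 the hydroxyl group, and the two share a double bond. In the product, C2 and C4 stand between C6 and C9. C9-C4 and C6-C2 form, C9-C6 breaks, and C2-C4 drops to a single bond.

The drawing settles which bonds change, and it says nothing about energy. At the saddle point of this step the reacting atoms form a ring of four atoms. That saddle point and the minima on both sides were optimised at B3LYP-D3(BJ)/def2-SVP, and every other level here is a single point on those geometries. A sceptic has to ask two things of any barrier quoted for this step. How high is it at the level of the geometry, and what do the other levels give for the same saddle point?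

Each number needs its convention stated: barriers are counted from the separated molecules; unless something else is named they are given in electronic energy, in the gas phase, at B3LYP-D3(BJ)/def2-SVP. The step from these two molecules carries a barrier of 42.1 kcal/mol in electronic energy above the separated molecules at B3LYP-D3(BJ)/def2-SVP in the gas phase.

What is left on the same basis set once the dispersion term is taken off? On those geometries the step has a barrier of 51.2 kcal/mol in electronic energy above the separated molecules at B3LYP/def2-SVP//B3LYP-D3(BJ)/def2-SVP in the gas phase. Another functional on another basis set is the next thing to check. There the step has a barrier of 50.1 kcal/mol in electronic energy above the separated molecules at M06-2X/def2-TZVP//B3LYP-D3(BJ)/def2-SVP in the gas phase. One further functional remains to be tried, on that same basis set. On the same geometries the calculation yields a barrier of 49.5 kcal/mol in electronic energy above the separated molecules at ωB97M-V/def2-TZVP//B3LYP-D3(BJ)/def2-SVP in the gas phase.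

These are four separate numbers, and the sceptic now wants each difference stated outright. What does the dispersion term alone amount to? At B3LYP-D3(BJ)/def2-SVP, in electronic energy, the D3(BJ) dispersion term lowers the barrier, counted from the separated molecules, by 9.1 kcal/mol. How far does the second functional stand from the geometry's own level? Going from B3LYP-D3(BJ)/def2-SVP to M06-2X/def2-TZVP//B3LYP-D3(BJ)/def2-SVP, in electronic energy in the gas phase, raises the barrier, counted from the separated molecules, by 8.0 kcal/mol. And the third? Going from B3LYP-D3(BJ)/def2-SVP to ωB97M-V/def2-TZVP//B3LYP-D3(BJ)/def2-SVP, in electronic energy in the gas phase, raises the barrier, counted from the separated molecules, by 7.5 kcal/mol.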